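Question: for the step `CC(C)(C)[C:8]#[CH:6].C[B:5](C)[Cl:9]>>CC(C)(C)/[C:8](=[CH:6]/[Cl:9])[B:5](C)C`, what does "the barrier" mean, and how high is it in each of its forms?

C8-B5 and C6-Cl9 have to form, and B5-Cl9 has to break. On the left of the arrow, the boron atom B5 carries two methyl groups and Cl9. On the right, B5 stands on C8, which also holds the tert-butyl group, while Cl9 stands on the terminal carbon C6, which keeps its hydrogen. C8-C6 is drawn as a triple bond on the left and as a double bond on the right. As drawn, from left to right, this step is a haloboration of an alkyne, boron and the halogen adding to one side over four centres.

Three questions are open. How high does the saddle point of this step lie? To which kind of energy does that height belong? From which starting point is it counted?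

Throughout, unless the sentence names something else, read every energy as electronic energy at ωB97M-V/def2-TZVP on geometries from B3LYP-D3(BJ)/def2-SVP in the gas phase and every barrier as measured from the separated molecules. In this convention the step has a barrier that comes to 20.2 kcal/mol above the separated molecules, in electronic energy at ωB97M-V/def2-TZVP//B3LYP-D3(BJ)/def2-SVP in the gas phase.

Now take the kinds of energy in turn, beginning from this bare electronic energy. The next entry is a barrier that comes to 21.7 kcal/mol above the separated molecules, in electronic energy with zero-point energy at ωB97M-V/def2-TZVP//B3LYP-D3(BJ)/def2-SVP in the gas phase. Enthalpy brings a barrier that comes to 20.8 kcal/mol above the separated molecules, in enthalpy at ωB97M-V/def2-TZVP//B3LYP-D3(BJ)/def2-SVP in the gas phase.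

The free energy of activation is the difference in Gibbs free energy between the transition state and the state from which the count starts. The harmonic treatment gives a barrier that comes to 34.7 kcal/mol above the separated molecules, in free energy (harmonic, 1 atm) at ωB97M-V/def2-TZVP//B3LYP-D3(BJ)/def2-SVP in the gas phase. Treating the low modes after Grimme brings a barrier that comes to 34.8 kcal/mol above the separated molecules, in free energy (low modes after Grimme, 1 atm) at ωB97M-V/def2-TZVP//B3LYP-D3(BJ)/def2-SVP in the gas phase.

The standard state is the next setting to change. For the harmonic treatment, the new standard state brings a barrier that comes to 32.8 kcal/mol above the separated molecules, in free energy (harmonic, 1 M) at ωB97M-V/def2-TZVP//B3LYP-D3(BJ)/def2-SVP in the gas phase. For the low modes after Grimme, it brings a barrier that comes to 32.9 kcal/mol above the separated molecules, in free energy (low modes after Grimme, 1 M) at ωB97M-V/def2-TZVP//B3LYP-D3(BJ)/def2-SVP in the gas phase.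

From where is the barrier counted? Two partners offer two zeros: the separated molecules, and the complex that they form at the reactant end of the path. Every figure so far starts from the separated molecules. Counting from the complex, the step has a barrier that comes to 24.2 kcal/mol above the complex of the two partners, in electronic energy at ωB97M-V/def2-TZVP//B3LYP-D3(BJ)/def2-SVP in the gas phase. Enthalpy brings a barrier that comes to 23.6 kcal/mol above the complex of the two partners, in enthalpy at ωB97M-V/def2-TZVP//B3LYP-D3(BJ)/def2-SVP in the gas phase. The harmonic free energy in the new standard state brings a barrier that comes to 29.4 kcal/mol above the complex of the two partners, in free energy (harmonic, 1 M) at ωB97M-V/def2-TZVP//B3LYP-D3(BJ)/def2-SVP in the gas phase.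

How far apart do the two zeros lie? Counted from the complex of the two partners the barrier in electronic energy at B3LYP-D3(BJ)/def2-SVP in the gas phase is 5.3 kcal/mol higher than counted from the separated molecules. Keep basis-set superposition in mind: with a double-zeta basis, partners that sit close use each other's basis functions, so the complex and the saddle point both come out a few kcal/mol too low relative to the separated molecules.

Where does the step lead? The path has a reaction energy that comes to -4.0 kcal/mol between the minima at the two ends of the path, in electronic energy at ωB97M-V/def2-TZVP//B3LYP-D3(BJ)/def2-SVP in the gas phase. It also shows a reaction energy that comes to -5.8 kcal/mol between the minima at the two ends of the path, in electronic energy at B3LYP-D3(BJ)/def2-SVP in the gas phase.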